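The reactant end of the path holds the two molecules on the left of this scheme: `C[C:3](C)=[S+:4][O-:8].Fc1ccccc1[C:9]#[CH:6]>>C[C:3]1(C)[S:4][O:8][CH:6]=[C:9]1c1ccccc1F`. The step drawn here, read from left to right, is a 1,3-dipolar cycloaddition of a sulfine (a thiocarbonyl oxide) to an alkyne. In the sulfine `C[C:3](C)=[S+:4][O-:8]` the reacting chain runs C3, S4, O8: C3 carries two methyl groups and is joined to S4 by a double bond, and S4 is joined to O8. The chain is drawn with a positive formal charge on S4 and a negative one on O8. The alkyne `Fc1ccccc1[C:9]#[CH:6]` has a triple bond between C9 and C6. C9 carries a benzene ring with a fluorine on the carbon next to the point of attachment, and C6 carries the terminal hydrogen. As drawn on this side, C3 and O8 have no bond to the alkyne.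

The product `C[C:3]1(C)[S:4][O:8][CH:6]=[C:9]1c1ccccc1F` contains a ring of five atoms: C3, S4, O8, C6 and C9. Comparing the two sides, two bonds form, C3-C9 and O8-C6. C3-S4 drops to a single bond. C9-C6, drawn triple on the left, is drawn double in the ring, with the fluorinated benzene ring still on C9 and the hydrogen still on C6. The two methyl groups stay on C3, which is now a saturated ring carbon bearing S4 and C9. The right-hand side is drawn with neither formal charge.

Following this change along the path calls for two conventions. The setting, unless another is named: electronic energy, B3LYP-D3(BJ)/def2-SVP, the gas phase, with a barrier measured from the complex of the two partners. The bond orders are of Wiberg's kind, in the IAO basis and the charges are IAO charges. The path has a single stage. The atoms to watch are C3 and C9 on one side of the ring, O8 and C6 on the other. What do C3-C9 and O8-C6 measure on the climb?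

Once 24% of the stretch of the path in which the bonds change lies behind, the electronic energy at B3LYP-D3(BJ)/def2-SVP in the gas phase has come to 18.8 kcal/mol above the complex of the two partners; C3-C9 measures 2.60 Å (bond order 0.13), O8-C6 measures 2.08 Å (0.24). The same four atoms, C3, C9, O8 and C6, stay in view up to the saddle point. Where does the transition state lie? 37% of the stretch of the path in which the bonds change lies before the transition state. Judged by how far the bond changes have come at the transition state, 32% on average (under 40% early, over 60% late), the transition state is early; the per cent of the stretch says where it lies on the way, which is another measure. How high does it stand? The calculation gives a 21.4 kcal/mol barrier in electronic energy above the complex of the two partners at B3LYP-D3(BJ)/def2-SVP in the gas phase. Beside it stands a 29.8 kcal/mol barrier in electronic energy above the complex of the two partners at ωB97M-V/def2-TZVP//B3LYP-D3(BJ)/def2-SVP in the gas phase.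

Beyond the saddle point, the ring atoms remain the ones to read. What do C3-C9 and O8-C6 measure on the far side of the transition state? Once 99% of the stretch of the path in which the bonds change lies behind, the electronic energy at B3LYP-D3(BJ)/def2-SVP in the gas phase has come to 31.3 kcal/mol below the complex of the two partners; C3-C9 measures 1.67 Å (bond order 0.90), O8-C6 measures 1.38 Å (1.05). The point at 99% of that stretch is not the path's end: its energy stands 16.0 kcal/mol above the minimum at the product end of the path. The step has a reaction energy that comes to -47.3 kcal/mol in electronic energy between the minima at the two ends of the path at B3LYP-D3(BJ)/def2-SVP in the gas phase. Oxidised sulfur needs a larger basis than def2-SVP. This step's reaction energy is better taken from ωB97M-V/def2-TZVP, which on the same geometries gives -39.9 kcal/mol.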